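`O[CH:4]=[O:2].N/[N:6]=[CH:7]/N`

Two bonds have to be made in this step, C7-C4 and N6-O2, and no bond is broken outright. The partners are `O[CH:4]=[O:2]` and `N/[N:6]=[CH:7]/N`, and the product is `N[N:6]1[O:2][C@@H:4](O)[C@@H:7]1N`. In the starting materials C4 and O2 are joined by the carbonyl double bond of the acid, while N6 and C7 are joined by the double bond of the second molecule. C4-O2 drops to a single bond in the product as drawn. C7-N6 drops to a single bond likewise. Carbon thus joins carbon, and nitrogen joins oxygen, so the product holds a ring of four atoms that carries a hydroxyl group on C4, an amino group on C7 and a further amino group on N6.

At the saddle point the reacting atoms C4, O2, N6 and C7 form a ring of four atoms. What this case can show is limited to one matter: how high is the barrier of this step, and how does the number depend on the level at which it is evaluated? A convention is needed at this point: the level is B3LYP-D3(BJ)/def2-SVP in the gas phase and the energies are given in electronic energy, unless something else is named; a barrier is counted from the separated molecules. The structures were optimised once, and all further levels are single points on those structures.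

For the geometry's own level the result is a barrier in electronic energy above the separated molecules at B3LYP-D3(BJ)/def2-SVP in the gas phase that comes to 60.5 kcal/mol. What does the dispersion term contribute? The single points that leave this term out give a barrier in electronic energy above the separated molecules at B3LYP/def2-SVP//B3LYP-D3(BJ)/def2-SVP in the gas phase that comes to 64.8 kcal/mol. In the calculation, at B3LYP-D3(BJ)/def2-SVP, in electronic energy, the D3(BJ) dispersion term lowers the barrier, counted from the separated molecules, by 4.4 kcal/mol.

Next come the two levels with the triple-zeta basis set. The first of them yields a barrier in electronic energy above the separated molecules at M06-2X/def2-TZVP//B3LYP-D3(BJ)/def2-SVP in the gas phase that comes to 65.0 kcal/mol. Going from B3LYP-D3(BJ)/def2-SVP to M06-2X/def2-TZVP//B3LYP-D3(BJ)/def2-SVP, in electronic energy in the gas phase, raises the barrier, counted from the separated molecules, by 4.5 kcal/mol. The remaining level returns a barrier in electronic energy above the separated molecules at ωB97M-V/def2-TZVP//B3LYP-D3(BJ)/def2-SVP in the gas phase that comes to 62.6 kcal/mol. As for its shift, going from B3LYP-D3(BJ)/def2-SVP to ωB97M-V/def2-TZVP//B3LYP-D3(BJ)/def2-SVP, in electronic energy in the gas phase, raises the barrier, counted from the separated molecules, by 2.1 kcal/mol.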